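The starting molecule is an ether: a methoxy group on a secondary carbon that also bears an ethyl group, a methyl group and one hydrogen. As drawn, the reaction is `CC[C@H:9]([O:8][CH3:1])[CH3:2]>>CC[CH:9]=[O+:8][CH2-:1].[CH4:2]`.

The products are methane and a species with a carbon-oxygen double bond, a positive formal charge on its oxygen and a negative formal charge on the terminal methylene carbon. Of the bonds, C1-H1 breaks, C9-C2 breaks and C2-H1 forms.

Methane and the oxygen-bearing fragment are two molecules, and at the product end of the path the product molecules lie side by side in one complex.

The Wiberg bond orders (IAO basis, at B3LYP-D3(BJ)/def2-SVP) of the bonds that change, each at the reactant end of the path, at the transition state and at the product end: C2-H1 0.00, 0.52, 0.96; C1-H1 0.95, 0.44, 0.01; C9-C2 1.01, 0.34, 0.01; C9-O8 0.95, 1.26, 1.31.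

The synchronicity at the transition state is 0.93: it is counted only over the bonds that form or break (C2-H1, C1-H1 and C9-C2), not over those that only change their order, and 1 would mean that all of them have gone through the same share of their change in bond order.

Atom by atom, the IAO charge, at B3LYP-D3(BJ)/def2-SVP, in e at these three places: C1 -0.16, -0.25, -0.27; H1 0.10, 0.14, 0.14; C2 -0.40, -0.56, -0.54; C9 0.12, 0.08, -0.04; O8 -0.39, -0.20, -0.08.

C2 is the carbon of the methyl group that leaves the secondary carbon C9 and takes up the hydrogen H1, ending as the carbon of methane. The calculation finds that among the named atoms C2 has become more negative by 0.16 e on the way to the transition state, more than any other.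

O8 is the ether oxygen, placed between the methoxy carbon C1 and the secondary carbon C9, and it carries the positive formal charge in the drawn product. Here on the way to the transition state O8 has become more positive by 0.19 e: the largest such shift among the named atoms.

For the five named atoms, from the methoxy carbon across the oxygen to the departing methyl group, by the transition state the larger part of the shift in charge on the named atoms has taken place.

For this step, in which a methyl group leaves the ether as methane, the calculation gives a barrier in electronic energy above the minimum at the reactant end of the path at ωB97M-V/def2-TZVP//B3LYP-D3(BJ)/def2-SVP in the gas phase that comes to 95.3 kcal/mol.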